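One bond has to form and one has to break in `C[O:8][C:2][CH2:3]c1ccccc1F>>C[O:8]/[CH:2]=[CH:3]\c1ccccc1F`: H3-C2 forms and H3-C3 breaks. I start from the drawing, as I do with any scheme. On the left, C2 is bonded to O8 and C3 and carries no hydrogen. O8 belongs to the methoxy group. C3 carries H3, a second hydrogen and the benzene ring, whose fluorine stands on the ring carbon next to the one joined to C3. On the right, C2 holds the former H3 and C3-C2 rises to a double bond. As drawn, from left to right, this step is a 1,2-shift of hydrogen in a singlet carbene.

The saddle point and the minima on both sides were optimised at B3LYP-D3(BJ)/def2-SVP, and the other two levels are single points on those structures. How high is the barrier for H3 to pass from C3 to C2? What number does each level put on this same saddle point? How far apart do those numbers stand? Unless something else is named, barriers are counted from the reactant at its lowest located minimum and given in electronic energy, in the gas phase, at B3LYP-D3(BJ)/def2-SVP.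

H3 has to cross between its two carbons, and for that crossing the calculation gives a barrier of 23.3 kcal/mol in electronic energy above the reactant at its lowest located minimum at B3LYP-D3(BJ)/def2-SVP in the gas phase. Two other levels then go over the same saddle point and the same minima, with the basis set swapped and then the functional swapped. The first of these gives a barrier of 26.7 kcal/mol in electronic energy above the reactant at its lowest located minimum at B3LYP-D3(BJ)/6-31G(d)//B3LYP-D3(BJ)/def2-SVP in the gas phase. For the second, the figure is a barrier of 26.2 kcal/mol in electronic energy above the reactant at its lowest located minimum at M06-2X/6-31G(d)//B3LYP-D3(BJ)/def2-SVP in the gas phase.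

Where does the step end in energy, with the product set against the reactant? Taking the three levels in the same order, the opening entry is a reaction energy that comes to -53.9 kcal/mol in electronic energy between the reactant and the product, each at its lowest located minimum at B3LYP-D3(BJ)/def2-SVP in the gas phase. Next comes a reaction energy that comes to -51.4 kcal/mol in electronic energy between the reactant and the product, each at its lowest located minimum at B3LYP-D3(BJ)/6-31G(d)//B3LYP-D3(BJ)/def2-SVP in the gas phase. The closing entry is a reaction energy that comes to -50.9 kcal/mol in electronic energy between the reactant and the product, each at its lowest located minimum at M06-2X/6-31G(d)//B3LYP-D3(BJ)/def2-SVP in the gas phase.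

How far does each barrier stand from the one at the level where the structures were optimised? Set against B3LYP-D3(BJ)/def2-SVP, B3LYP-D3(BJ)/6-31G(d)//B3LYP-D3(BJ)/def2-SVP raises the barrier, counted from the reactant at its lowest located minimum, by 3.4 kcal/mol; both barriers are in electronic energy in the gas phase. Next, set against B3LYP-D3(BJ)/def2-SVP, M06-2X/6-31G(d)//B3LYP-D3(BJ)/def2-SVP raises the barrier, counted from the reactant at its lowest located minimum, by 2.9 kcal/mol; both barriers are in electronic energy in the gas phase.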